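`CC(=O)N(C)[C:2]1=[C:6](C(F)(F)F)[N:3](C)[C:5](=[O:7])[C:4]1=O>>CC(=O)N(C)[C:2](/[C:6](C(F)(F)F)=[N:3]/C)=[C:4]=O.[C-:5]#[O+:7]`

`CC(=O)OC[C:2]1=[C:6](C(F)(F)F)[N:3](C)[C:5](=[O:7])[C:4]1=O>>CC(=O)OC[C:2](/[C:6](C(F)(F)F)=[N:3]/C)=[C:4]=O.[C-:5]#[O+:7]`

Taken from left to right as drawn, the one reaction is a loss of carbon monoxide from a pyrrole-2,3-dione to an imidoylketene and so is the other.

The acetyl(methyl)amino member and the acetoxymethyl member have one five-membered ring in common on the left-hand side, running C2, C6, N3, C5, C4 and back to C2. In this ring, C2 and C6 share a double bond, N3 bears a methyl group, C6 a trifluoromethyl group, C5 a carbonyl oxygen, O7, and C4 a second carbonyl oxygen. The right-hand side of each member holds two separate molecules: an open-chain imidoylketene and carbon monoxide. The bonds N3-C5 and C5-C4 are gone on that side, so the ring is open, and C5 and O7 stand apart as carbon monoxide, where C5-O7 is drawn as a triple bond. In the open chain, N3-C6 rises to a double bond and C4-C2 rises to a double bond, which gives the ketene unit. C2-C6 drops to a single bond. The one group that is changed stands on C2. In the acetyl(methyl)amino member, C2 carries the nitrogen of the acetyl(methyl)amino group; in the acetoxymethyl member, it carries the methylene carbon of the acetoxymethyl group. On both sides of each reaction the group is bonded to C2, an atom whose drawn bonds to C4 and C6 change, and C4 is an end of the lost bond C5-C4.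

The level B3LYP-D3(BJ)/def2-SVP and the gas phase are common to the four reaction energies; the structures of reactants and products were optimised once, at B3LYP-D3(BJ)/def2-SVP, and their harmonic frequencies come from that level too; a difference of 1.0 kcal/mol or less is too close to call; above that, the lower reaction energy is the more negative or less positive one; right-hand side less left-hand side, taken between the separate, relaxed molecules of the two sides: that is either member's reaction energy; each free energy is that of ideal gases at 1 atm and 298.15 K; one molecule ends as two in both reactions: translation and rotation are gained at the cost of vibration, a gain of entropy that the free energy counts and the electronic energy does not.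

In electronic energy, 39.7 kcal/mol is computed as the reaction energy of the acetyl(methyl)amino member, 37.8 kcal/mol as that of the acetoxymethyl member: a difference of 1.9 kcal/mol, and the acetoxymethyl member lies lower.

In free energy the reaction energy of the acetyl(methyl)amino member is 22.6 kcal/mol and that of the acetoxymethyl member 21.2 kcal/mol, so that the acetoxymethyl member lies 1.4 kcal/mol lower.

The difference, the acetoxymethyl member's reaction energy less the acetyl(methyl)amino member's, is what a formal exchange would cost or give: the acetoxymethyl member's reaction forwards together with the acetyl(methyl)amino member's backwards.

The step from electronic energy to free energy changes the reaction energy of the acetyl(methyl)amino member by -17.1 kcal/mol and that of the acetoxymethyl member by -16.6 kcal/mol; the difference was -1.9 kcal/mol and becomes -1.4 kcal/mol: a change of 0.5 kcal/mol.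

In this class, where 202 pairs of 139 reactions are counted, the median sizes are 16.5 kcal/mol for the shift of a reaction energy and 0.4 kcal/mol for the change of a difference; in eight pairs out of ten the change stays at 0.8 kcal/mol or less; a lower member can be named in electronic energy in 150 pairs: in free energy the same member is lower in 144, the other in none, and the call is too close in 6; this pair is part of that count.

In the case of one more pair from this class, take the difference as it stands in electronic energy and use that value in free energy: eight pairs out of ten stay within 0.8 kcal/mol; the ranking is kept in 144 of 150 ranked pairs; single reaction energies are shifted at least twice as much, 16.5 kcal/mol against 0.4 kcal/mol in the median; the counts compare one setting with the other and give no verdict on the harmonic treatment.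

In this pair the difference changes by 0.5 kcal/mol, within the rule's 0.8 kcal/mol; in electronic energy as in free energy, the lower reaction energy belongs to the acetoxymethyl member.

How often such an estimate holds was counted on some computed cases of the class; for further cases it may hold less often.

The electronic reaction energies are better taken from ωB97M-V/def2-TZVP, which on the same geometries gives +30.1 kcal/mol for the acetyl(methyl)amino member and +27.6 kcal/mol for the acetoxymethyl member.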